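`[CH:5]#[N+:8][O-:7].C[C:9](C)=[CH2:3]>>C[C:9]1(C)[CH:5]=[N:8][O:7][CH2:3]1`

`Fc1ccccc1[C:5]#[N+:8][O-:7].C[C:9](C)=[CH2:3]>>C[C:9]1(C)[C:5](c2ccccc2F)=[N:8][O:7][CH2:3]1`

Read from left to right, both reactions drawn here are of one class: each is a 1,3-dipolar cycloaddition of a nitrile oxide to an alkene.

The single change between the two structures lies on C5: the hydrogen member carries a hydrogen atom there, and the 2-fluorophenyl member carries a benzene ring bonded through one of its carbons, with a fluorine atom on the neighbouring ring carbon. C5 is itself a reacting atom, so the varied group stands directly on an atom that acquires a bond. In each member the nitrile oxide is a chain of three atoms, C5, N8 and O7, drawn with a triple bond C5-N8, a positive formal charge on N8 and a negative formal charge on O7. The partner in both is the alkene isobutene, whose C9 bears two methyl groups and is doubly bonded to the methylene end C3. Two bonds form: C5-C9 joins the nitrile oxide carbon to the substituted alkene carbon, and O7-C3 joins the oxygen to the methylene carbon. No bond breaks as drawn; C5-N8 becomes a double bond and C9-C3 drops to a single bond. Each product is a dihydroisoxazole, a ring of five atoms running C5, N8, O7, C3, C9, with two methyl groups on C9; C5 keeps its hydrogen atom in the hydrogen member and its aryl ring in the 2-fluorophenyl member.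

For either member a barrier is the height above the separated molecules; both levels are asked on one set of geometries, optimised at B3LYP-D3(BJ)/def2-SVP; which barrier is the lower is said only for gaps over 1.0 kcal/mol; all barriers here are electronic energies in the gas phase. At B3LYP-D3(BJ)/def2-SVP one finds a barrier of 14.1 kcal/mol for the hydrogen member and of 12.8 kcal/mol for the 2-fluorophenyl member, a gap of 1.3 kcal/mol with the 2-fluorophenyl member as the lower. The barriers at ωB97M-V/def2-TZVP are 18.6 kcal/mol for the hydrogen member and 17.0 kcal/mol for the 2-fluorophenyl member: the two lie 1.6 kcal/mol apart, and the 2-fluorophenyl member has the lower barrier. The barriers move by +4.5 kcal/mol for the hydrogen member and by +4.2 kcal/mol for the 2-fluorophenyl member between B3LYP-D3(BJ)/def2-SVP and ωB97M-V/def2-TZVP; the 2-fluorophenyl member's barrier less the hydrogen member's makes a gap of -1.3 kcal/mol before the change and of -1.6 kcal/mol after, a move of 0.3 kcal/mol. For the 781 pairs counted in this class, which 884 reactions make up, a gap moves by 0.3 kcal/mol in the median where a barrier moves by 4.8 kcal/mol (sizes alone), and by 0.6 kcal/mol or less in eight pairs of ten; counted over the 445 pairs whose gap is called at B3LYP-D3(BJ)/def2-SVP: the same order at ωB97M-V/def2-TZVP in 409, the other order in none, too close to call in 36; this pair is one of those counted. Where a further pair of the class comes in, the gap at ωB97M-V/def2-TZVP is usually found within 0.6 kcal/mol of the gap at B3LYP-D3(BJ)/def2-SVP; a barrier by itself moves by 4.8 kcal/mol in the median, at least twice as far as a gap (0.3 kcal/mol); how true either level is lies outside these numbers. Here the gap moves by 0.3 kcal/mol and so lies within the 0.6 kcal/mol that eight of ten keep; and the order stands: the lower barrier is the 2-fluorophenyl member's at B3LYP-D3(BJ)/def2-SVP and at ωB97M-V/def2-TZVP.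

How often such an estimate holds was counted on some computed cases of the class; for further cases it may hold less often.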